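`O=C1CC[N+:5](=[CH2:8])[N-:1]1.CO[CH:4]=[CH2:7]>>CO[C@H:4]1[N:1]2C(=O)CC[N:5]2[CH2:8][CH2:7]1`

`O=C1CC[N+:5](=[CH2:8])[N-:1]1.C[CH:4]=[CH2:7]>>C[C@@H:4]1[N:1]2C(=O)CC[N:5]2[CH2:8][CH2:7]1`

The pair shown is made of two reactions of a single class: each time, from left to right as drawn, a 1,3-dipolar cycloaddition of an azomethine imine to an alkene.

The single change between the two reactions is the group on C4: the methoxy member has a methoxy group there, bonded through its oxygen, and the methyl member has a methyl group. On the left-hand side of each stand two separate molecules. One is the azomethine imine, the same in both members: a five-membered ring that holds the neighbouring nitrogens N1 and N5, with a carbonyl carbon next to N1, a negative charge on N1, a positive charge on N5, and the methylene carbon C8 double-bonded to N5 outside the ring. The other is the alkene, with C4 double-bonded to the terminal carbon C7. On the right-hand side of each stands one molecule, with two five-membered rings fused through their two nitrogen atoms. The right-hand side has two bonds that the left-hand side lacks: C8-C7 forms and N1-C4 forms. C8-N5 drops to a single bond, C7-C4 drops to a single bond, and the charges on N1 and N5 are gone. On each side the changed group stands directly on an atom whose bonds change: on the left C4 is an alkene carbon, on the right it is the ring carbon bonded to N1.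

Reaction energies are ranked with their signs, the more negative being the lower, and not ranked at 1.0 kcal/mol or less apart; the four reaction energies are computed at B3LYP-D3(BJ)/def2-SVP for the gas phase; the same structures, optimised at B3LYP-D3(BJ)/def2-SVP, are used for both kinds of energy, and the harmonic frequencies come from that level; a reaction energy is, for both members, the difference between the separate, relaxed molecules of the two sides, left-hand side subtracted from right-hand side; the conditions behind a free energy are an ideal gas at 1 atm for each molecule, and 298.15 K; a product that is one molecule has less free motion than the two reactants had, and only the free energy counts that loss of entropy. In electronic energy the reaction energy of the methoxy member is -43.4 kcal/mol and that of the methyl member -44.6 kcal/mol; the methyl member's reaction energy is the lower of the two, by 1.2 kcal/mol. For the reaction energy in free energy the calculation returns -25.0 kcal/mol for the methoxy member and -25.7 kcal/mol for the methyl member; neither is named as the lower, since 0.7 kcal/mol is too close to call. The methyl member's reaction energy less the methoxy member's equals the energy of an exchange on paper, in which the methyl member's reaction runs forwards and the methoxy member's backwards. From electronic energy to free energy, +18.4 kcal/mol is the shift of the methoxy member's reaction energy and +18.9 kcal/mol that of the methyl member's; that takes the difference from -1.2 kcal/mol to -0.7 kcal/mol: a change of 0.5 kcal/mol. The count for this class covers 288 pairs built from 303 reactions: the median sizes are 18.9 kcal/mol for the shift of a reaction energy and 0.5 kcal/mol for the change of a difference; in eight pairs out of ten the change stays at 0.9 kcal/mol or less; for the 200 pairs that can be ranked in electronic energy, the ranking in free energy is the same in 175, reversed in none and too close to call in 25; the pairs counted for the class include this pair. Looking ahead to the next pair of this class, the difference in electronic energy is kept as the estimate in free energy, with 0.9 kcal/mol either way covering eight cases out of ten; the lower member stays the lower in 175 of 200 pairs that can be ranked; one reaction energy alone shifts by 18.9 kcal/mol in the median, at least double the 0.5 kcal/mol of a difference; the accuracy of the harmonic treatment is not what these counts test. The rule, applied to this pair, misses by 0.5 kcal/mol, within the 0.9 kcal/mol allowed; the methyl member lies lower in electronic energy, while in free energy no lower member can be named.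

How often such an estimate holds was counted on some computed cases of the class; for further cases it may hold less often.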